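`N#CC[C@H:3]1[CH2:4][O:5][C:9]1=O>>N#CC[CH:3]=[CH2:4].O=[C:9]=[O:5]`

`O=[C:9]1[O:5][CH2:4][C@@H:3]1c1ncco1>>O=[C:9]=[O:5].c1coc([CH:3]=[CH2:4])n1`

The two reactions drawn here belong to one class: read from left to right, each is a loss of carbon dioxide from a beta-lactone ([2+2] cycloreversion to an alkene).

Same core in both: each reactant is a lactone built on a four-membered ring, with three carbons and one oxygen in the ring and a carbonyl oxygen outside it. Labels, going round the ring: C3 carries one hydrogen and the substituent, C4 is the methylene carbon, O5 is the ring oxygen, and C9 is the carbonyl carbon, which closes the ring back to C3. Two ring bonds break, C3-C9 and C4-O5, and no new bond forms. The other two ring bonds stay: C3-C4 rises to a double bond, and O5-C9 rises to a double bond.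

Only the group on C3 changes. In the cyanomethyl member it is a methylene carbon bearing a cyano group. In the oxazol-2-yl member it is a five-membered oxazole ring, attached through the carbon between its nitrogen and oxygen. Either way, the changed group stands directly on a reacting atom, one that gives up a ring bond. The products are carbon dioxide, made of C9, O5 and the carbonyl oxygen, and a terminal alkene, with C4 as its methylene end and the group still on C3.

A gap is called only where it is larger than 1.0 kcal/mol; one set of geometries, from the gas phase, serves both media; all barriers here are electronic energies from one level, B3LYP-D3(BJ)/def2-SVP; the two barriers have one kind of zero: the reactant at its lowest located minimum.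

The cyanomethyl member comes to a barrier of 40.3 kcal/mol in the gas phase, the oxazol-2-yl member to one of 36.9 kcal/mol: the two lie 3.4 kcal/mol apart, and the oxazol-2-yl member has the lower barrier.

In a conductor-like polarizable continuum model of toluene the calculation gives 39.7 kcal/mol for the cyanomethyl member and 37.0 kcal/mol for the oxazol-2-yl member; the gap is 2.7 kcal/mol, and the lower barrier is the oxazol-2-yl member's.

Between the gas phase and the conductor-like model of toluene the two barriers move by -0.6 kcal/mol (the cyanomethyl member) and +0.1 kcal/mol (the oxazol-2-yl member); taken as the oxazol-2-yl member's barrier less the cyanomethyl member's, the gap is -3.4 kcal/mol in the gas phase and -2.7 kcal/mol in the conductor-like model of toluene, a move of 0.7 kcal/mol.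

Across 196 counted pairs of 106 reactions in this class, 2.2 kcal/mol is the median size of a barrier's move and 0.8 kcal/mol that of a gap's; eight of ten gaps move by 1.6 kcal/mol or less; where the gap is called in the gas phase, in 151 pairs, the order holds in the conductor-like model of toluene in 145, turns in none and is too close to call in 6; this pair is one of those counted.

As for a further pair of this class, carry the gap over from the gas phase to the conductor-like model of toluene unchanged and allow 1.6 kcal/mol, which covers eight cases of ten; against a gap's 0.8 kcal/mol, a barrier's own median move is 2.2 kcal/mol: twice as much or more; what is counted is how the change of medium carries through a pair, not the error of the continuum model.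

With 0.7 kcal/mol, the move of this pair's gap lies within the 1.6 kcal/mol that eight of ten keep; and the order stands: the lower barrier is the oxazol-2-yl member's in the gas phase and in the conductor-like model of toluene.

How often such an estimate holds was counted on some computed cases of the class; for further cases it may hold less often.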